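`[CH2:5]=[S+:2][O-:6].C[C:3](C)=[CH:8]C=O`

Five atoms make up the ring in which the bonds change: C5, S2 and O6 from one partner, C3 and C8 from the other. The reaction as drawn is `[CH2:5]=[S+:2][O-:6].C[C:3](C)=[CH:8]C=O>>C[C:3]1(C)[O:6][S:2][CH2:5][C@@H:8]1C=O`. As drawn, from left to right, this step is a 1,3-dipolar cycloaddition of a sulfine (a thiocarbonyl oxide) to an alkene. In `[CH2:5]=[S+:2][O-:6]` the sulfur S2 stands in the middle of a chain of three atoms, with the methylene carbon C5 on one side and the oxygen O6 on the other; the positive formal charge is on S2, the negative one on O6. In `C[C:3](C)=[CH:8]C=O` the double bond joins C3, which carries two methyl groups, to C8, which carries the formyl group. The drawing pairs the ends: C5 goes to C8, and O6 goes to C3. So two bonds form, C5-C8 and O6-C3, while C5-S2 drops to a single bond and C8-C3 drops to a single bond. The product `CC1(C)OSC[C@@H]1C=O` is a five-membered ring of sulfur, oxygen and three carbons, with the two methyl groups on the carbon that holds the oxygen and the formyl group on the ring carbon next to it. The transition state on this path is exo, with the formyl group as the reference group, and s-cis.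

The drawing leaves open how high the pass is, where it lies, and how the two new bonds keep time. Two conventions come first. Unless something else is named, an energy here is an electronic energy at B3LYP-D3(BJ)/def2-SVP in the gas phase, and a barrier is counted from the complex of the two partners. By bond order is meant the Wiberg bond order in the IAO basis, by charge the IAO charge.

Take the pairs C5 with C8 and O6 with C3, the atoms of the two new bonds: 3% into the stretch of the path in which the bonds change, the electronic energy at B3LYP-D3(BJ)/def2-SVP in the gas phase stands at 7.7 kcal/mol above the complex of the two partners; C5-C8 is 2.83 Å long (bond order 0.05), O6-C3 is 2.50 Å long (0.06). Where does the transition state lie? The transition state lies at 44% of the stretch of the path in which the bonds change. How high is it? The calculation gives a 16.6 kcal/mol barrier in electronic energy above the complex of the two partners at B3LYP-D3(BJ)/def2-SVP in the gas phase. Beside it stands a 23.3 kcal/mol barrier in electronic energy above the complex of the two partners at ωB97M-V/def2-TZVP//B3LYP-D3(BJ)/def2-SVP in the gas phase. How far have the bond changes come at that point? Judged by how far the bond changes have come, the transition state is early. Which of the two new bonds has come further there? At the transition state, O6-C3 and C5-C8 are about equally far along. Do the two change one after the other, or together? Along the path O6-C3 and C5-C8 change together. The path runs in one stage.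

Look again at C5-C8 and O6-C3: 50% into the stretch of the path in which the bonds change, the electronic energy at B3LYP-D3(BJ)/def2-SVP in the gas phase stands at 16.0 kcal/mol above the complex of the two partners; C5-C8 is 2.23 Å long (bond order 0.42), O6-C3 is 2.03 Å long (0.40). At 50% of that stretch the path is not yet at its end: the energy there lies 46.5 kcal/mol above the minimum at the product end of the path. The step comes out with a reaction energy of -30.5 kcal/mol in electronic energy between the minima at the two ends of the path at B3LYP-D3(BJ)/def2-SVP in the gas phase. The def2-SVP basis is too small for the bonds of oxidised sulfur. This step's reaction energy is better taken from ωB97M-V/def2-TZVP, which on the same geometries gives -27.6 kcal/mol.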